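Groups first. On the diene `C/[CH:8]=[CH:5]/[CH:4]=[CH2:6]` a methyl group sits on C8, at one end of the four-carbon chain; the other end, C6, is a plain methylene carbon with no substituent. The inner carbons C5 and C4 carry one hydrogen each. C8 and C5 share one double bond, C4 and C6 share the other, and a single bond links C5 to C4. The partner is the aldehyde `C=C[CH:7]=[O:1]`, acrolein: C7 is the carbonyl carbon, O1 is its oxygen, and C7 carries a hydrogen and a vinyl group. Both substituents stand directly on reacting atoms, the methyl group on the diene side and the vinyl group on the aldehyde side.

Now the step. C8-C7 forms, joining the methyl-bearing carbon to the carbonyl carbon, and C6-O1 forms in the same step, joining the methylene end to the oxygen. The reacting atoms make a ring of six atoms at the transition state, on the endo approach. C7-O1 drops to a single bond. C8-C5 drops to a single bond, C4-C6 drops to a single bond, and C5-C4 rises to a double bond.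

The product is `C=C[C@@H:7]1[C@H:8](C)[CH:5]=[CH:4][CH2:6][O:1]1`, a six-membered ring of five carbons and one oxygen. Going round it: O1, C7, C8, C5, C4, C6, and back to O1. The vinyl group ends up on C7, right next to the ring oxygen, with its own double bond still in place. The methyl group ends up on C8, the neighbouring ring carbon, which is also attached to the ring double bond. C6 is now a ring methylene attached to the oxygen. C7 and C8 are both drawn as stereocentres, each with one hydrogen.

A card of this reaction's class is counted over 33 reactions that we have computed ourselves, each with a path that joins its two ends; each is, as drawn, a hetero-Diels-Alder reaction of a diene with a heterodienophile; all of them are computed here along the path that takes the endo approach, and pair butadiene or a 1-substituted open-chain diene with an aliphatic aldehyde. A barrier counts from the separated molecules; all energies are electronic, at ωB97M-V/def2-TZVP//B3LYP-D3(BJ)/def2-SVP in the gas phase. On the card the middle eight tenths of the barriers run from 22.6 kcal/mol to 29.4 kcal/mol, around a median of 26.2 kcal/mol. Tried on its own members, each left out in turn, the median of the others misses the calculated barrier by 2.4 kcal/mol on the mean; 55% of these estimates lie within two kcal/mol. This reaction's own estimate, made without it, is 26.1 kcal/mol. Its calculated barrier is 27.4 kcal/mol. That lies inside the span of the card's middle eight tenths. The estimate is 1.3 kcal/mol too low; this miss is smaller than the card's mean error, 2.4 kcal/mol. At the saddle point, C8-C7: between 1.99 Å and 2.15 Å in eight of ten of the card's reactions, 2.06 Å by the card's estimate, 2.15 Å in the calculation; C6-O1: between 1.87 Å and 2.05 Å in eight of ten of the card's reactions, 1.98 Å by the card's estimate, 1.90 Å in the calculation. By how far its bonds have changed, this is a central transition state.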